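`CC[C:7](C)=[N+:6]=[N-:4].O=C(C(F)(F)F)[CH:3]=[CH2:1]`

Two bonds have to be made here: C7-C1 forms and N4-C3 forms. No bond of the drawn structures is broken outright. The partners are the diazo compound `CC[C:7](C)=[N+:6]=[N-:4]` and the enone `O=C(C(F)(F)F)[CH:3]=[CH2:1]`. In the diazo compound C7 carries an ethyl and a methyl group and is joined to N6, which is joined to the terminal N4. In the enone C1 is the methylene end of the alkene, and C3 is the carbon that bears the trifluoroacetyl group. C7 is joined to C1 and N4 to C3, so a ring closes, and the product `CC[C@:7]1(C)[N:6]=[N:4][C@H:3](C(=O)C(F)(F)F)[CH2:1]1` holds a ring of five atoms as drawn. In the drawing C1-C3 drops to a single bond, and so does C7-N6.

That much can be read off the structures, and a sceptic wants to know what they leave open. Do the two new bonds close together, or one after the other? Where on the path does the transition state lie? How high is the barrier, and does the answer depend on the method that gives the energy?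

None of these can be asked without fixed terms. On the words used for the bonds: by bond order is meant the Wiberg bond order in the IAO basis, by charge the IAO charge. On the energies: barriers are counted from the complex of the two partners; unless something else is named they are given in electronic energy, in the gas phase, at B3LYP-D3(BJ)/def2-SVP.

The place to begin looking is on the climb, where both distances are still those of open contacts and the question is what each of them has reached. In the calculation, 25% into the stretch of the path in which the bonds change, the electronic energy at B3LYP-D3(BJ)/def2-SVP in the gas phase stands at 4.3 kcal/mol above the complex of the two partners; C7-C1 is 2.23 Å long (bond order 0.31), N4-C3 is 2.60 Å long (0.12).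

Is that point already close to the top? As the computed path has it, the transition state lies at 30% of the stretch of the path in which the bonds change. The reacting atoms there form a ring of five atoms, and the enone's carbonyl group is s-cis to the C1-C3 double bond.

What has to be known next is the height of that top. The path's own level gives a 4.5 kcal/mol barrier in electronic energy above the complex of the two partners at B3LYP-D3(BJ)/def2-SVP in the gas phase. Does a second method on the same geometry tell something else? It returns a 5.3 kcal/mol barrier in electronic energy above the complex of the two partners at ωB97M-V/def2-TZVP//B3LYP-D3(BJ)/def2-SVP in the gas phase.

Beyond the top the thing to watch is the nitrogen end of the ring, and what the carbon end has become by then. On the product side, 74% into the stretch of the path in which the bonds change, the electronic energy at B3LYP-D3(BJ)/def2-SVP in the gas phase stands at 12.7 kcal/mol below the complex of the two partners; C7-C1 is 1.60 Å long (bond order 0.91), N4-C3 is 2.06 Å long (0.54).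

One question remains, that of the sequence of the two closures. A pair of points is only a pair of points, and the whole path has to speak. Followed from one end to the other, along the path C7-C1 changes before N4-C3.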